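`COC(=O)[N-:3]/[N+:2](C)=[N:9]/C.FC(F)(F)[C:4]#[CH:5]>>COC(=O)[N:3]1[N:2](C)[N:9](C)[CH:5]=[C:4]1C(F)(F)F`

`COC(=O)[N-:3]/[N+:2](C)=[N:9]/C.C[C:4]#[CH:5]>>COC(=O)[N:3]1[N:2](C)[N:9](C)[CH:5]=[C:4]1C`

One class holds both reactions shown: taken from left to right as drawn, either one is a 1,3-dipolar cycloaddition of an azimine to an alkyne.

Both the trifluoromethyl member and the methyl member start from the same azimine, a chain of three nitrogens: N3, N2 and N9. N3 carries the methoxycarbonyl group and a formal negative charge, N2 carries a methyl group and a formal positive charge, and N9 carries a methyl group and is drawn double-bonded to N2. With it on the left-hand side of each reaction stands a terminal alkyne, with a hydrogen on C5 and a group on C4. On the right-hand side of each stands one neutral molecule with a ring of five atoms: N3, N2, N9, C5 and C4. That ring has two bonds that the left-hand side lacks, N9-C5 and N3-C4. N9-N2 drops to a single bond, and C5-C4, a triple bond on the left, is a double bond on the right. The two formal charges are gone. The group that changes is the one on C4: a trifluoromethyl group in the trifluoromethyl member, a methyl group in the methyl member. On both sides its carbon sits directly on C4, an atom whose bonds change: on the left C4 is one end of the triple bond, on the right a ring carbon bonded to N3 and double-bonded to C5.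

Right-hand side less left-hand side, taken between the separate, relaxed molecules of the two sides: that is either member's reaction energy; what is compared throughout is the electronic reaction energy at B3LYP-D3(BJ)/def2-SVP; the structures of reactants and products were optimised once, in the gas phase, and both media use them; a difference of 1.0 kcal/mol or less is too close to call; above that, the lower reaction energy is the more negative or less positive one. For the reaction energy in the gas phase the calculation returns -68.8 kcal/mol for the trifluoromethyl member and -64.1 kcal/mol for the methyl member: the trifluoromethyl member is lower in reaction energy by 4.7 kcal/mol. Taken in a conductor-like polarizable continuum model of toluene, the reaction energy is -65.0 kcal/mol in the trifluoromethyl member's case and -59.9 kcal/mol in the methyl member's; the trifluoromethyl member's reaction energy is the lower of the two, by 5.1 kcal/mol. On paper, the methyl member's reaction forwards and the trifluoromethyl member's backwards add up to an exchange, whose energy is the methyl member's reaction energy less the trifluoromethyl member's. The trifluoromethyl member's reaction energy shifts by +3.8 kcal/mol between the gas phase and the conductor-like model of toluene; the methyl member's shifts by +4.2 kcal/mol; with its sign, the difference is +4.7 kcal/mol before and +5.1 kcal/mol after the change, 0.4 kcal/mol apart. Within the class (570 counted pairs from 377 reactions), the median shift of a reaction energy is 3.7 kcal/mol in size, the median change of a difference 0.8 kcal/mol; eight in ten differences change by 1.7 kcal/mol or less; of 447 pairs with a lower member in the gas phase, that member is still the lower in the conductor-like model of toluene in 423, the other one in none, and the call is too close in 24; this pair is part of that count. If a further pair from the class is to be judged, the difference in the gas phase serves as the estimate in the conductor-like model of toluene, to within 1.7 kcal/mol eight times out of ten; in 423 of the 447 ranked pairs the lower member stays the same; the 0.8 kcal/mol of a difference compares with 3.7 kcal/mol for a reaction energy on its own: at least double; what is measured is the change of medium, not the error of the continuum model. The rule, applied to this pair, misses by 0.4 kcal/mol, within the 1.7 kcal/mol allowed; and the trifluoromethyl member keeps the lower reaction energy from the gas phase to the conductor-like model of toluene.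

How often such an estimate holds was counted on some computed cases of the class; for further cases it may hold less often.

With the geometries unchanged, a better level, ωB97M-V/def2-TZVP, gives gas-phase reaction energies of -66.4 kcal/mol for the trifluoromethyl member and -62.3 kcal/mol for the methyl member.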